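`CN(C)C(=O)[C:3]1=[C:1](C#N)[C:6](=[O:9])[C:5](=[O:2])[O:10]1`

A: Start with the drawing. The reactant is a five-membered ring. The dimethylamide group sits on C3 and the cyano group on C1, the two ends of the ring double bond. C6 bears O9, C5 bears O2, and O10 links C5 back to C3.

B: And the step itself?

A: As drawn it is `CN(C)C(=O)[C:3]1=[C:1](C#N)[C:6](=[O:9])[C:5](=[O:2])[O:10]1>>CN(C)C(=O)[C:3]([C:1](C#N)=[C:6]=[O:9])=[O:10].[C-:5]#[O+:2]`. As drawn, from left to right, this step is a loss of carbon monoxide from a furan-2,3-dione to an alpha-oxoketene.

B: Which bonds change?

A: O10-C5 breaks and C5-C6 breaks, and C5 leaves with O2 as carbon monoxide. O10-C3 rises to a double bond, C6-C1 rises to a double bond, C5-O2 rises to a triple bond, and C1-C3 drops to a single bond.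

B: What would one expect from the structures alone?

A: The forecaster reasoned that C5-C6 links two carbonyl carbons and should be the weakest ring bond. It expected that bond to stretch first. O10-C5 was thought to be stiffened by delocalization from O10 into the C5 carbonyl. The forecaster concluded that O10-C5 would wait for O10-C3 to build double-bond character. The path should then run in two stages, with the carbon-carbon bond lengthening and the carbon-oxygen bond giving way after it.

B: And the energy?

A: The forecaster thought the cyano and dimethylamide groups would stabilise the emerging ketene and the developing ketone. It reasoned that forming a very stable small molecule would help as well. It argued that bond breaking would dominate and the product side would be only modestly uphill, so the transition state should lie near the middle of the path.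

B: Then to the calculation. On what footing?

A: Here the level is B3LYP-D3(BJ)/def2-SVP in the gas phase, energies are told in electronic energy and a barrier is measured from the minimum at the reactant end of the path, save where something else is named. By bond order is meant the Wiberg bond order in the IAO basis.

B: Where does the transition state lie?

A: The transition state lies at 50% of the stretch of the path in which the bonds change.

B: What do O10-C5 and C5-C6 look like there?

A: Once 50% of the stretch of the path in which the bonds change lies behind, the electronic energy at B3LYP-D3(BJ)/def2-SVP in the gas phase has come to 25.9 kcal/mol above the minimum at the reactant end of the path; O10-C5 measures 2.16 Å (bond order 0.19), C5-C6 measures 2.10 Å (0.34). O10-C5 is further along than C5-C6 at the transition state.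

B: How high is that saddle point?

A: The calculation gives a 24.3 kcal/mol barrier above the minimum at the reactant end of the path, in electronic energy at ωB97M-V/def2-TZVP//B3LYP-D3(BJ)/def2-SVP in the gas phase. Beside it stands a 25.9 kcal/mol barrier above the minimum at the reactant end of the path, in electronic energy at B3LYP-D3(BJ)/def2-SVP in the gas phase. The blind forecast of 27.0 kcal/mol for the barrier in electronic energy above the minimum at the reactant end of the path at B3LYP-D3(BJ)/def2-SVP in the gas phase came out 1.1 kcal/mol too high, which counts as a hit.

B: How far have the breaking bonds gone at that point?

A: The blind forecast that the transition state would be central does not hold: the two breaking bonds have made 71% of their change in bond order at the transition state, on average: by that measure (under 40% early, over 60% late) it is late; where it lies on the way, in per cent of the stretch, is another measure.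

B: Do O10-C5 and C5-C6 change together or one after the other?

A: The blind forecast that C5-C6 would change before O10-C5 along the path does not hold: along the path O10-C5 changes before C5-C6. O10-C5 has made half of its change by 22% of the stretch of the path in which the bonds change, and C5-C6 has made half of its change by 43% of that stretch.

B: How many stages does the path have?

A: The blind forecast that the path would run in two stages does not hold: the path has a single stage.

B: And O10-C5 and C5-C6 further on?

A: Once 99% of the stretch of the path in which the bonds change lies behind, the electronic energy at B3LYP-D3(BJ)/def2-SVP in the gas phase has come to 22.3 kcal/mol above the minimum at the reactant end of the path; O10-C5 measures 2.55 Å (bond order 0.05), C5-C6 measures 2.76 Å (0.04). The point at 99% of that stretch is not the path's end: its energy stands 5.1 kcal/mol above the minimum at the product end of the path. The calculation finds a reaction energy that comes to 17.2 kcal/mol between the minima at the two ends of the path, in electronic energy at B3LYP-D3(BJ)/def2-SVP in the gas phase. With the geometries unchanged, a better level, ωB97M-V/def2-TZVP, gives this step a reaction energy of +10.2 kcal/mol.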